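In `CCOC1=[CH:10][C@:1]2(C)[N:2]=[N:8][C@H:9]1[N:3]=[N:5]2>>CCOc1[cH:9][n:8][n:2][c:1](C)[cH:10]1.[N:3]#[N:5]` the reacting carbons are C1 and C9: C1 bears a methyl group, C9 bears a hydrogen, and the ring carbon next to C9 bears an ethoxy group, with C10 as its doubly bonded neighbour. As drawn, from left to right, this step is a retro-Diels-Alder loss of dinitrogen from the bicyclic adduct of an azine and an alkyne. The reactant `CCOC1=[CH:10][C@:1]2(C)[N:2]=[N:8][C@H:9]1[N:3]=[N:5]2` is a bicycle with C1 and C9 as bridgeheads, joined by three two-atom bridges: the double bond between N2 and N8, the double bond between N3 and N5, and the carbon-carbon double bond that holds C10 and the ethoxy-bearing carbon. Two bonds break, C1-N5 and N3-C9. N3 and N5 leave as `[N:3]#[N:5]`, with N5-N3 a triple bond. The other product, `CCOc1[cH:9][n:8][n:2][c:1](C)[cH:10]1`, is a pyridazine, a six-membered ring in which N2 and N8 are neighbours. C1-N2, C1-C10 and C9-N8 gain double-bond character in this ring. C1 now bears the methyl group, N2 and C10; C9 bears its hydrogen, N8 and the ethoxy-bearing carbon.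

Barriers from the reactant at its lowest located minimum, in electronic energy, in the gas phase, on geometries optimised at B3LYP-D3(BJ)/def2-SVP. From B3LYP-D3(BJ)/def2-SVP to B3LYP-D3(BJ)/def2-TZVP this step's barrier goes from 2.0 kcal/mol to 1.7 kcal/mol: by -0.3 kcal/mol. Computed alike, 54 steps of its class show a median move of -0.5 kcal/mol; eight of ten of those steps lie between -0.6 kcal/mol and -0.4 kcal/mol: this step lies over the upper end of that span. The barrier at B3LYP-D3(BJ)/def2-TZVP of a next step computed alike is estimated by its barrier at B3LYP-D3(BJ)/def2-SVP with the class's median added, give or take 0.1 kcal/mol: eight of ten or more of the steps counted came within the allowance. If nothing is added, this step's barrier at B3LYP-D3(BJ)/def2-SVP is 0.3 kcal/mol off the one at B3LYP-D3(BJ)/def2-TZVP; the sum comes to 1.5 kcal/mol with the median, 0.2 kcal/mol away: outside the allowance. This step is one of the 54 steps counted.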